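`C=CCn1c2c(O)nc(N)[n:5]c2[n:4]([C@@H:7]2[O:9][C@@H:11]([CH2:6][OH:8])[CH2:12][N:1]([CH2:3]CCC)[CH2:10]2)[c:2]1=O`

The ring C7-C10-N1-C12-C11-O9 is the part that moves, and it belongs to this molecule: `C=CCn1c2c(O)nc(N)[n:5]c2[n:4]([C@@H:7]2[O:9][C@@H:11]([CH2:6][OH:8])[CH2:12][N:1]([CH2:3]CCC)[CH2:10]2)[c:2]1=O`. The motion is a morpholine ring passing out of its chair. O9 and N1 face each other across the ring, and the remaining ring atoms are carbons. The neural network potential OrbMol v2 produced structures and energies. C7 is bonded to O9, to C10 and to N4, a nitrogen of a fused pair of heteroaromatic rings. That fused unit carries a carbonyl group at C2, and an allyl group sits on the other nitrogen bonded to C2. Its second ring holds N5, with an amino group on the carbon bonded to N5, and a hydroxyl group further round. N1 carries a butyl chain through C3. C11 carries a hydroxymethyl group through C6, and H8 is the hydroxyl hydrogen of that group. C10 and C12 bear only hydrogens. The groups on C7 and C11 both flank O9, which places H8 and N5 in groups on ring positions separated only by that oxygen.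

The drawing leaves the shape open. How do the groups on C7, N1 and C11 stand in the chair? Where does the ring go from there? Does the fused unit stay in place meanwhile? Does H8 stay within reach of N5? Does N1 keep its geometry along the way? What does the step cost, and does it reach the other chair?

In the chair, N4 on C7 is equatorial, C3 on N1 is equatorial and C6 on C11 is axial. The path starts from this chair, which need not be the lower one. The ring sets out as a chair and finishes as a twist-boat. The group joined through N4-C7 turns as well. The potential mimics ωB97M-V in def2-TZVPD. The distance H8···N5 measures 5.1 Å in the transition state, against 2.1 Å in the chair and 5.0 Å in the twist-boat. The total of the bond angles around N1 reads 329° at the saddle, against about 330° in the chair and about 335° in the twist-boat. Barriers count from the starting minimum, as gas-phase electronic energy. The profile opens with a climb of 6.8 kcal/mol to the saddle point. The path was traced from one starting conformer. The end lies 4.8 kcal/mol above the start, and the twist-boat faces a barrier of 2.0 kcal/mol for the way back. The opposite chair lies beyond this step and was not computed.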